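Which groups sit on or next to the reacting atoms in `COC(=O)[C@@:6]12C[C@](C)(OC)[C@@H:4]([CH:7]=[N:8]1)[N:5]=[N:2]2>>COC(=O)[C:6]1=[N:8][CH:7]=[CH:4][C@@](C)(OC)C1.[N:5]#[N:2]`? C6 carries the methyl ester group, and C4 carries one hydrogen. The ring carbon next to C4 carries a methyl group and a methoxy group, and a methylene carbon joins it to C6.

The step drawn here, read from left to right, is a retro-Diels-Alder loss of dinitrogen from the bicyclic adduct of an azine and an alkene.

How are the two bridgehead atoms, C6 and C4, linked in the reactant? Three bridges of two atoms each run between them. One is the methylene carbon with the substituted carbon. The second is N8 and C7, joined by a double bond, with N8 on C6 and C7 on C4; C7 carries one hydrogen. The third is N2 and N5, joined by a double bond, with N2 on C6 and N5 on C4.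

Which bonds break? C6-N2 and N5-C4 break, and the nitrogen bridge leaves the bicycle. N2-N5 rises to a triple bond in `N#N`.

What is new in the remaining molecule, `COC(=O)[C:6]1=[N:8][CH:7]=[CH:4][C@@](C)(OC)C1`? The two remaining bridges now form one six-membered ring through C6 and C4. C6-N8 rises to a double bond, C7-N8 drops to a single bond and C4-C7 rises to a double bond. C6 now bears its ester group, the methylene carbon and the double bond to N8; C4 now bears one hydrogen, the substituted carbon and the double bond to C7.

Both barriers are electronic energies in the gas phase, counted from the reactant at its lowest located minimum, on geometries from B3LYP-D3(BJ)/def2-SVP. At M06-2X/def2-TZVP this step's barrier is 8.1 kcal/mol, at ωB97M-V/def2-TZVP 9.5 kcal/mol: a move by +1.4 kcal/mol. Among the 376 steps of its class computed alike the median move is +1.3 kcal/mol; between +1.2 kcal/mol and +1.5 kcal/mol lie eight of ten: this step lies inside that span. For a next step computed alike expect the barrier at ωB97M-V/def2-TZVP within 0.2 kcal/mol of its barrier at M06-2X/def2-TZVP plus the class's median: eight of ten or more of the counted steps lay inside. Left as it stands, this step's 8.1 kcal/mol at M06-2X/def2-TZVP lies 1.4 kcal/mol from its barrier at ωB97M-V/def2-TZVP; adding the median gives 9.4 kcal/mol and leaves 0.1 kcal/mol: within the allowance. This step is one of the 376 steps counted.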